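`[N-:3]=[N+:4]=[O:2].COC(OC)[C:9]#[C:5]C`

Notes for later, one step only. The ring to keep in view has five atoms: O2, N4, N3, C5 and C9. Two of them come from the alkyne, C9 and C5, and three from the nitrous oxide, O2, N4 and N3. The reaction as drawn: `[N-:3]=[N+:4]=[O:2].COC(OC)[C:9]#[C:5]C>>COC(OC)[c:9]1[o:2][n:4][n:3][c:5]1C`. As drawn, from left to right, this step is a 1,3-dipolar cycloaddition of nitrous oxide to an alkyne.

On the left, N4 stands in the middle of a chain of three atoms, joined by a double bond to O2 and by a double bond to N3; N3 carries the formal minus and N4 the formal plus. C9 and C5 are joined by a triple bond. C9 carries the carbon with the two methoxy groups, and C5 carries the methyl group. The two substituents stay on those same atoms on the right. The methoxy groups and the methyl group lie outside the ring of five. Neither C9 nor C5 holds a hydrogen, and the same goes for O2, N4 and N3.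

Two bonds form: O2-C9 and N3-C5. That closes the ring, so O2 and N3 each end up with two ring neighbours. N4 takes on no new partner and stays joined to O2 and N3. O2-N4, N4-N3 and C9-C5 are drawn as multiple bonds on the left and stay in the ring on the right. The product is a five-membered ring. The ring on the right has O2 joined to N4 and C9, N3 joined to N4 and C5, and C5 joined to C9.

Before any energy, the convention for these notes: the level is B3LYP-D3(BJ)/def2-SVP in the gas phase, the energies are given in electronic energy and a barrier is counted from the complex of the two partners, unless something else is named. And for the bonds: the bond orders are of Wiberg's kind, in the IAO basis and the charges are IAO charges.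

Look at O2-C9 and N3-C5: at 4% of the stretch of the path in which the bonds change, the electronic energy at B3LYP-D3(BJ)/def2-SVP in the gas phase is 21.1 kcal/mol above the complex of the two partners, with O2-C9 at 2.38 Å (bond order 0.07), N3-C5 at 2.38 Å (0.08).

Where does the transition state lie? 33% of the stretch of the path in which the bonds change lies before the transition state.

How high does it stand? That point carries a barrier that comes to 29.7 kcal/mol above the complex of the two partners, in electronic energy at B3LYP-D3(BJ)/def2-SVP in the gas phase. Beside it stands a barrier that comes to 33.3 kcal/mol above the complex of the two partners, in electronic energy at ωB97M-V/def2-TZVP//B3LYP-D3(BJ)/def2-SVP in the gas phase.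

How far have O2-C9 and N3-C5 come there? Early or late is judged here by the bond orders: on average the two forming bonds have come 27% of their way at the transition state (early under 40%, late over 60%), which makes it early; the place on the way, in per cent of the stretch, is a second measure. The path runs in one stage.

Now O2-C9 and N3-C5 once more: at 99% of the stretch of the path in which the bonds change, the electronic energy at B3LYP-D3(BJ)/def2-SVP in the gas phase is 26.2 kcal/mol below the complex of the two partners, with O2-C9 at 1.41 Å (bond order 1.08), N3-C5 at 1.41 Å (1.19). At 99% of that stretch the path is not yet at its end: the energy there lies 12.4 kcal/mol above the minimum at the product end of the path. The calculation gives a reaction energy of -38.6 kcal/mol between the minima at the two ends of the path, in electronic energy at B3LYP-D3(BJ)/def2-SVP in the gas phase.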